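The forecaster thought first of a hydrogen that changes hands inside one molecule. The starting structure is the six-membered lactam `O=C1CC=CCN1`, written with labels as `C1=[CH:5]C[C:2](=[O:3])NC1`. In it the alkene carbon C5 carries H5, a single methylene carbon joins C5 to the carbonyl carbon C2, and C2 bears O3 and the ring nitrogen. In the step under discussion C5-H5 breaks and O3-H5 forms. The drawn product `[OH:3][C+:2]1C[C-:5]=CCN1` carries a formal negative charge on C5 and a formal positive charge on C2, which now holds a hydroxyl group. The reacting atoms C5, H5, O3, C2 and the methylene carbon between C5 and C2 make up a ring of five atoms at the transition state.

From these structures the forecaster reasoned that the positive centre at C2 would be supported by lone pairs on the nitrogen and on the new hydroxyl oxygen. The negative charge at C5 was expected to find no group able to take it up. The forecaster argued that a vinylic carbon-hydrogen bond should be strong and poorly acidic. It reasoned that the five-membered arrangement would force a bent and poorly aligned bridge for the migrating hydrogen. On the barrier, the forecaster expected a height close to the cost of making the charge-separated product. On the position of the saddle point, the forecaster concluded that the transition state should be late. It thought that the carbon-hydrogen bond would be stretched well beyond its normal length, and that the oxygen-hydrogen bond would already be close to that of a normal hydroxyl group.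

The geometry is the natural place to begin the comparison. The calculation starts with C5-H5 at 1.09 Å at the reactant end of the path, and it ends with O3-H5 at 0.97 Å at the product end of the path. Between these two minima the located saddle point shows lengths of 1.21 Å for O3-H5 and 1.57 Å for C5-H5 at the transition state. The calculation characterises this structure by a single imaginary frequency of 1584i cm-1. The motion along that mode is divided between the two bonds to H5: of the stretching of the two forming and breaking bonds in the imaginary mode, O3-H5 makes up 52%.

How far has the bonding changed at that point? A convention is needed here: the charges are IAO charges and the bond orders are of Wiberg's kind, in the IAO basis, at B3LYP-D3(BJ)/def2-SVP. In these terms the calculation gives an O3-H5 bond order of 0.48 at the transition state and a C5-H5 bond order of 0.42. The carbonyl bond responds as well, the calculation giving an O3-C2 bond order of 1.27. Expressed as progress, on average the two forming and breaking bonds stand at 56% of their change in bond order. As for the course of the path, along the path the bonds change in one stage, and along the path O3-H5 and C5-H5 change together.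

The charges describe what the migrating hydrogen looks like in transit. At the start the calculation assigns 0.14 e on H5 at the reactant end of the path and -0.14 e on C5. At the saddle point it assigns 0.26 e on H5 at the transition state and -0.25 e on C5. For the accepting oxygen the values are -0.50 e on O3 at the reactant end of the path and -0.47 e on O3 at the transition state.

The energies come next, and they need their convention stated: what follows is electronic energy at ωB97M-V/def2-TZVP on geometries from B3LYP-D3(BJ)/def2-SVP in the gas phase wherever nothing else is named, with each barrier counted from the minimum at the reactant end of the path. The calculation gives a barrier of 103.8 kcal/mol in electronic energy above the minimum at the reactant end of the path at ωB97M-V/def2-TZVP//B3LYP-D3(BJ)/def2-SVP in the gas phase. The dependence on the functional can be read from three evaluations, for which the same saddle point gives a barrier in electronic energy above the minimum at the reactant end of the path in the gas phase of 105.3 kcal/mol at B3LYP-D3(BJ)/def2-SVP, 104.4 kcal/mol at M06-2X/def2-TZVP and 103.8 kcal/mol at ωB97M-V/def2-TZVP. For the product minimum the calculation gives a reaction energy of 82.4 kcal/mol in electronic energy between the minima at the two ends of the path at ωB97M-V/def2-TZVP//B3LYP-D3(BJ)/def2-SVP in the gas phase.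

The individual guesses can now be set against these results. On the height of the saddle point, the blind forecast of 75.0 kcal/mol for the barrier in electronic energy above the minimum at the reactant end of the path at ωB97M-V/def2-TZVP//B3LYP-D3(BJ)/def2-SVP in the gas phase came out 28.8 kcal/mol too low. On its place along the path, the blind forecast that the transition state would be late does not hold: the transition state is central. For the forming bond, the blind forecast of 1.22 Å for O3-H5 at the transition state came out 0.01 Å too long, which counts as a hit. For the breaking bond, the forecast of 1.42 Å for C5-H5 came out 0.15 Å too short, which counts as a hit.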